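A forecaster of this step would have in view the structures, the bonds that change, the level and the medium, and it would have no number of the calculation. The structures are these: `C/[N:3]=[N+:6](\C)[N-:9]C(=O)C(F)(F)F.C[Se][CH:5]=[CH2:8]>>C[Se][C@H:5]1[N:3](C)[N:6](C)[N:9](C(=O)C(F)(F)F)[CH2:8]1`. As drawn, from left to right, this step is a 1,3-dipolar cycloaddition of an azimine to an alkene. Partner A is `C/[N:3]=[N+:6](\C)[N-:9]C(=O)C(F)(F)F`, which bears N3, N6 and N9, and partner B is `[CH2:8]=[CH:5][Se]C`, which bears C5 and C8. Partner A carries a methyl group on N3, a methyl group on N6 and a trifluoroacetyl group on N9, with a formal positive charge on N6 and a formal negative charge on N9. Partner B carries a methylseleno group on C5, and C8 is its methylene end. The new bonds N3-C5 and N9-C8 form in this step, while the drawn double bonds N3-N6 and C5-C8 each drop to a single bond. The product holds a five-membered ring of three nitrogens and two carbons.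

The forecaster reasoned that the selenium lone pair should feed electron density into the double bond and give C8 its nucleophilic character. It reasoned that the trifluoroacetyl group should drain charge from N9 and make that terminus electrophilic. The forecaster expected N3 with its lone methyl to be the electron-rich end. The forecaster expected the filled orbital of the alkene at C8 to meet the empty orbital of the dipole at N9. The forecaster reasoned that this mismatch should keep the two new bonds out of step. The forecaster concluded that N9-C8 should be the shorter bond at the transition state and that N3-C5 should be clearly longer. The forecaster expected a strongly exothermic step, and it expected the transition state to be early. The forecaster reasoned that electron-rich alkenes should react readily with acylated azimines, and that this should settle the height of the barrier.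

The optimised structures speak next. The path has a single stage. The saddle point has N3-C5 measuring 2.14 Å at the transition state. The forecast of 2.45 Å for N3-C5 came out 0.31 Å too long. The other forming bond appears in the same structure with N9-C8 measuring 2.01 Å. The forecast of 2.15 Å for N9-C8 came out 0.14 Å too long, which counts as a hit. For comparison, the closed ring has N3-C5 measuring 1.43 Å at the product end of the path and N9-C8 measuring 1.47 Å.

Distances alone leave open how far each bond has come. Bond orders are Wiberg bond orders in the IAO basis, at B3LYP-D3(BJ)/def2-SVP. On that scale the saddle point carries an N3-C5 bond order of 0.40 at the transition state and an N9-C8 bond order of 0.44. The two bonds drawn double in the reactants stand in the same structure with an N3-N6 bond order of 1.31 and a C5-C8 bond order of 1.42. N3-C5 has made 38% of its change in bond order, and N9-C8 has made 45% of its change in bond order. On average the two forming bonds stand at 41% of their change in bond order. The blind forecast that the transition state would be early does not hold: the transition state is central.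

Energies come next. The level is ωB97M-V/def2-TZVP//B3LYP-D3(BJ)/def2-SVP in the gas phase and the energies are given in electronic energy, unless something else is named; a barrier is counted from the separated molecules. This step's numbers are for its endo transition state. Overall the step has a reaction energy in electronic energy between the separate, relaxed molecules of the two sides at ωB97M-V/def2-TZVP//B3LYP-D3(BJ)/def2-SVP in the gas phase that comes to -43.1 kcal/mol. Among the frontier orbitals, the calculation places the HOMO of partner B at -5.7 eV at B3LYP-D3(BJ)/def2-SVP and the LUMO of partner A at -2.8 eV at B3LYP-D3(BJ)/def2-SVP. Opposite them lie the HOMO of partner A at -7.2 eV at B3LYP-D3(BJ)/def2-SVP and the LUMO of partner B at 0.2 eV at B3LYP-D3(BJ)/def2-SVP. The gap from the HOMO of partner B to the LUMO of partner A at B3LYP-D3(BJ)/def2-SVP, 2.9 eV, is smaller than the gap from the HOMO of partner A to the LUMO of partner B at B3LYP-D3(BJ)/def2-SVP, 7.4 eV.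

The climb to the saddle point can be split into the cost of reshaping each partner and the attraction between them. The electronic distortion energy of partner A at B3LYP-D3(BJ)/def2-SVP in the gas phase, 10.2 kcal/mol, and that of partner B, 11.1 kcal/mol, are about the same. Set against these stands an electronic interaction energy of -16.7 kcal/mol between the two distorted partners at the transition state at B3LYP-D3(BJ)/def2-SVP in the gas phase. The 10.2 kcal/mol of electronic energy to distort partner A, the 11.1 kcal/mol of electronic energy to distort partner B and the electronic interaction energy of -16.7 kcal/mol between them add up to the barrier of 4.6 kcal/mol in electronic energy above the separated molecules at B3LYP-D3(BJ)/def2-SVP in the gas phase. With the energies of the home level, the step has a barrier of 13.8 kcal/mol in electronic energy above the separated molecules at ωB97M-V/def2-TZVP//B3LYP-D3(BJ)/def2-SVP in the gas phase. The blind forecast of 14.0 kcal/mol for the barrier in electronic energy above the separated molecules at ωB97M-V/def2-TZVP//B3LYP-D3(BJ)/def2-SVP in the gas phase came out 0.2 kcal/mol too high, which counts as a hit.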